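Let us look at the groups on the board. The nitrone `CC/[CH:4]=[N+:9](/C)[O-:2]` carries an ethyl group on C4, a methyl group on N9 and its formal negative charge on O2. The alkene `C[CH:7]=[CH2:3]` carries a methyl group on C7 and only hydrogens on C3. The second member brings the alkene `FC(F)(F)[CH:7]=[CH2:3]`: the group on C7 is now trifluoromethyl, and the nitrone stays as it is. The whole step, drawn for the methyl member, is `CC/[CH:4]=[N+:9](/C)[O-:2].C[CH:7]=[CH2:3]>>CC[C@@H:4]1[N:9](C)[O:2][CH2:3][C@H:7]1C`. Two bonds form, C4-C7 and O2-C3, while C4-N9 drops to a single bond and C7-C3 drops to a single bond. The product `CC[C@H:4]1[C@H:7](C)[CH2:3][O:2][N:9]1C` is a ring of five atoms, and `CC[C@@H:4]1[C@@H:7](C(F)(F)F)[CH2:3][O:2][N:9]1C` is its trifluoromethyl counterpart. The change we made sits on C7, an atom that gains a bond, and C3 stands next to it.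

What would one make of this from the structures alone? The forecaster reasoned that O2 would seek the alkene carbon with the largest empty-orbital coefficient, and that this carbon would be C3 for a withdrawing group. It argued that the methyl group would raise the alkene's orbitals and would mismatch O2 with C3. The forecaster expected the trifluoromethyl group to withdraw strongly through the sigma framework and to strengthen the interaction with the nitrone's filled orbital. The forecaster concluded that the trifluoromethyl member would have the lower barrier, and it also guessed the size of the gap.

Unless something else is named, barriers are counted from the separated molecules and given in electronic energy, in the gas phase, at ωB97M-V/def2-TZVP//B3LYP-D3(BJ)/def2-SVP. On the direction of the effect, the blind forecast that the trifluoromethyl member would have the lower barrier holds: the barrier in electronic energy above the separated molecules at ωB97M-V/def2-TZVP//B3LYP-D3(BJ)/def2-SVP in the gas phase for the methyl member, 17.1 kcal/mol, is higher than that for the trifluoromethyl member, 10.1 kcal/mol. The blind forecast of 2.5 kcal/mol for the gap by which the trifluoromethyl member would lie below the other, both barriers taken in electronic energy above the separated molecules at ωB97M-V/def2-TZVP//B3LYP-D3(BJ)/def2-SVP in the gas phase, came out 4.5 kcal/mol too small. Going from methyl to trifluoromethyl on C7, the barrier in electronic energy above the separated molecules at ωB97M-V/def2-TZVP//B3LYP-D3(BJ)/def2-SVP in the gas phase of the trifluoromethyl member lies 7.0 kcal/mol below that of the methyl member.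

Now we go to the saddle points themselves. The charges are IAO charges and the bond orders are of Wiberg's kind, in the IAO basis, at B3LYP-D3(BJ)/def2-SVP. The transition state is early in both members.

The group stands on C7. The bond to ask about next is C4-C7, with O2-C3 beside it. For the trifluoromethyl member, at the transition state of the trifluoromethyl member, O2-C3 and C4-C7 are about equally far along. The two members are about the same in the mean share of their change in bond order that the two forming bonds have made, the charge on C4 and the synchronicity, all at the transition state.

Let us turn to the atoms one by one. The atom that carries the group comes next, and here the charge on C7 at the transition state of the methyl member, -0.16 e, is more positive than that at the transition state of the trifluoromethyl member, -0.26 e. Over at its neighbour, the charge on C3 at the transition state of the methyl member, -0.23 e, is more negative than that at the transition state of the trifluoromethyl member, -0.20 e. On the nitrone side, the methyl member has -0.44 e on O2 at the transition state of the methyl member, and the trifluoromethyl member has -0.42 e on O2 at the transition state of the trifluoromethyl member.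

Where does the step end? The reaction energy in electronic energy between the separate, relaxed molecules of the two sides at ωB97M-V/def2-TZVP//B3LYP-D3(BJ)/def2-SVP in the gas phase for the trifluoromethyl member, -34.9 kcal/mol, is lower than that for the methyl member, -30.7 kcal/mol.

We close on the barriers once more, where the barrier in electronic energy above the separated molecules at B3LYP-D3(BJ)/def2-SVP in the gas phase for the methyl member, 11.9 kcal/mol, is higher than that for the trifluoromethyl member, 4.3 kcal/mol.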